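Let us begin with the ring of atoms in which the bonds change, with the whole step on the board: `c1coc(/[CH:8]=[CH:5]/[CH:9]=[CH2:4])c1.CNC(=O)[CH:7]=[CH2:2]>>CNC(=O)[C@@H:7]1[CH2:4][CH:9]=[CH:5][C@@H:8](c2ccco2)[CH2:2]1`.

The step drawn here, read from left to right, is a Diels-Alder reaction.

We read the drawing atom by atom. C4 and C8 are the two ends of the diene, and the furan ring stands on C8. C2 and C7 are the two carbons of the dienophile, and the methylcarbamoyl group stands on C7. Two bonds form, C4-C7 and C8-C2. C9-C5 rises to a double bond, C4-C9 and C5-C8 each drop to a single bond, and C7-C2 drops to a single bond. At the saddle point, these six atoms make up the ring of the reacting atoms, and the arrangement there is exo, with the amide carbonyl group s-cis to the reacting C7-C2 double bond.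

The saddle point and the minima on both sides are optimised at B3LYP-D3(BJ)/def2-SVP. Every other level here is a single point on those structures, with no atom moved. Two questions stand open on the board. How high is this one saddle point at each level? And how far apart do the levels put the numbers for the same structures?

From here on, energies are given in electronic energy at B3LYP-D3(BJ)/def2-SVP in the gas phase and a barrier is counted from the separated molecules, unless something else is named. For the level of the geometry itself, the calculation gives a barrier of 12.4 kcal/mol above the separated molecules, in electronic energy at B3LYP-D3(BJ)/def2-SVP in the gas phase. Our next single point brings a barrier of 22.5 kcal/mol above the separated molecules, in electronic energy at B3LYP/6-31G(d)//B3LYP-D3(BJ)/def2-SVP in the gas phase. The remaining one brings a barrier of 19.2 kcal/mol above the separated molecules, in electronic energy at ωB97X-D/def2-TZVP//B3LYP-D3(BJ)/def2-SVP in the gas phase.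

Now the energy of the whole step, from the two reactants to the product. We start this column with a -39.6 kcal/mol reaction energy between the separate, relaxed molecules of the two sides, in electronic energy at B3LYP-D3(BJ)/def2-SVP in the gas phase. Beneath it we write a -30.0 kcal/mol reaction energy between the separate, relaxed molecules of the two sides, in electronic energy at B3LYP/6-31G(d)//B3LYP-D3(BJ)/def2-SVP in the gas phase. The column closes with a -42.6 kcal/mol reaction energy between the separate, relaxed molecules of the two sides, in electronic energy at ωB97X-D/def2-TZVP//B3LYP-D3(BJ)/def2-SVP in the gas phase.

That leaves the second question, and we take the barriers in the same order as before. Going from B3LYP-D3(BJ)/def2-SVP to B3LYP/6-31G(d)//B3LYP-D3(BJ)/def2-SVP, in electronic energy in the gas phase, raises the barrier, counted from the separated molecules, by 10.1 kcal/mol. For the remaining single point, going from B3LYP-D3(BJ)/def2-SVP to ωB97X-D/def2-TZVP//B3LYP-D3(BJ)/def2-SVP, in electronic energy in the gas phase, raises the barrier, counted from the separated molecules, by 6.8 kcal/mol.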